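`NC(=O)[CH2:11]/[CH:8]=[CH:2]\[CH:4]=[CH:7]/[CH:6]=[CH2:3]>>NC(=O)/[CH:11]=[CH:8]/[CH:2]=[CH:4]\[CH:7]=[CH:6]/[CH3:3]`

`CC(C)(C)[CH2:11]/[CH:8]=[CH:2]\[CH:4]=[CH:7]/[CH:6]=[CH2:3]>>CC(C)(C)/[CH:11]=[CH:8]/[CH:2]=[CH:4]\[CH:7]=[CH:6]/[CH3:3]`

Each of the two reactions drawn here, read from left to right, is a [1,7]-sigmatropic hydrogen shift.

The carbamoyl member and the tert-butyl member share one backbone: a chain of seven carbon atoms, running C11, C8, C2, C4, C7, C6, C3, with three conjugated double bonds, C8-C2, C4-C7 and C6-C3. One end of the chain is a methylene end at C3; the other end is the saturated carbon C11, which carries H11 and a second hydrogen. In both reactions H11-C11 breaks and H11-C3 forms, so that H11 passes from one end of the chain to the other. Along the chain, C11-C8 rises to a double bond, C8-C2 drops to a single bond, C2-C4 rises to a double bond, C4-C7 drops to a single bond, C7-C6 rises to a double bond and C6-C3 drops to a single bond. The one group that is changed stands on C11: a carbamoyl group in the carbamoyl member, a tert-butyl group in the tert-butyl member. It sits directly on a reacting atom, the carbon that gives up H11. Each product is again a conjugated triene, with a methyl group at C3 at one end of the chain. The varied group now stands on the double bond C11-C8.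

Gaps of 1.0 kcal/mol or less are left uncalled; the barriers are given in electronic energy, in the gas phase; the zero of both barriers is the reactant at its lowest located minimum; one set of geometries, from B3LYP-D3(BJ)/def2-SVP, serves both levels.

The barriers at B3LYP/def2-SVP are 20.9 kcal/mol for the carbamoyl member and 23.9 kcal/mol for the tert-butyl member: the carbamoyl member has the lower barrier, by 3.0 kcal/mol.

The carbamoyl member's barrier stands at 18.9 kcal/mol and the tert-butyl member's at 21.4 kcal/mol at B3LYP-D3(BJ)/def2-SVP; between the two lies a gap of 2.5 kcal/mol, the carbamoyl member being the lower.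

From B3LYP/def2-SVP to B3LYP-D3(BJ)/def2-SVP the carbamoyl member's barrier moves by -2.0 kcal/mol and the tert-butyl member's by -2.5 kcal/mol; with its sign, as the tert-butyl member's barrier less the carbamoyl member's, the gap reads +3.0 kcal/mol and then +2.5 kcal/mol: a move of 0.5 kcal/mol.

Across 164 counted pairs of 66 reactions in this class, a gap moves by 0.3 kcal/mol in the median where a barrier moves by 2.3 kcal/mol (sizes alone), and by 0.5 kcal/mol or less in eight pairs of ten; of the 94 pairs whose gap is called at B3LYP/def2-SVP, the order at B3LYP-D3(BJ)/def2-SVP is the same in 88, the reverse in 1 and too close to call in 5; the count takes in this pair too.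

Where a further pair of the class comes in, the estimate of the gap at B3LYP-D3(BJ)/def2-SVP is the gap at B3LYP/def2-SVP, to within 0.5 kcal/mol in eight cases of ten; a single barrier is another matter: its median move, 2.3 kcal/mol, is at least twice the gap's, 0.3 kcal/mol; what is counted is what the change of level does to a pair's gap, not the error of either level.

The gap of this pair moves by 0.5 kcal/mol, which lies within the 0.5 kcal/mol that covers eight cases of ten; the carbamoyl member has the lower barrier at B3LYP/def2-SVP and at B3LYP-D3(BJ)/def2-SVP alike: the order holds.

How often such an estimate holds was counted on some computed cases of the class; for further cases it may hold less often.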